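A: Look at the groups in `n1c(ncc([C@H]2c3ccccc3C=NN2[C:7](=O)/[CH:5]=[CH:6]/c2c(OC)c(cc(c2)Cc2c(nc(nc2)N)N)OC)c1)N(C)C.OCC[S-:2]>>Nc1ncc(Cc2cc(c(OC)c(c2)OC)[C@H:6](/[CH:5]=[C:7](\[O-])N2[C@H](c3c(cccc3)C=N2)c2cnc(nc2)N(C)C)[S:2]CCO)c(n1)N`. C6 carries an aryl ring with two methoxy groups, C5 carries a hydrogen, and C7 is a carbonyl carbon bonded to a ring nitrogen. S2 is the anionic sulfur of the hydroxyethanethiolate.

B: Which bonds change?

A: C6-S2 forms. C6-C5 turns into a single bond, C5-C7 turns into a double bond, and the oxygen on C7 becomes singly bonded and carries the negative charge in the product.

A: This is a conjugate addition of a thiolate to an unsaturated carbonyl compound.

B: What would one anticipate from the structures?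

A: The forecaster had the drawings, the changing bonds, the method and the questions, and no number. The forecaster reasoned that the conjugation of the aryl ring with the alkene would be lost on addition. It expected the ring's donating groups to slow the attack.

B: And the carbonyl side?

A: The forecaster thought that an amide would be only a moderate acceptor. It reasoned that the ring nitrogen's lone pair would be less available to the carbonyl, and that this would make the amide more electrophilic than an ordinary one.

B: And the hydroxyethanethiolate?

A: The forecaster expected the bare anion to bind tightly to the substrate. It reasoned that part of this binding would be given up as sulfur moved toward C6.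

B: And the forming bond?

A: The forecaster expected C6-S2 at the saddle to lie beyond its length in the product.

B: Now the saddle point itself.

A: GFN2-xTB supplied the Wiberg bond orders and the charges. The computed structure has a C6-S2 separation of 2.37 Å in the transition structure, set beside C6-S2 at 1.89 Å in the path's last minimum. The calculation also finds C6-S2 with a bond order of 0.38 in the transition state, beside C6-C5 with a bond order of 1.45 and C5-C7 with a bond order of 1.21.

B: As to the forming bond, the guess of 2.42 Å for C6-S2 lay 0.05 Å too long. Which molecule gives up electrons?

A: The hydroxyethanethiolate has given up electron density at the transition state, and the substrate has taken up electron density at the transition state.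

B: How high is the barrier?

A: Both geometries and energies stem from a neural network potential, OrbMol v2. The potential was built to copy ωB97M-V with def2-TZVPD. Geometries and energies both include a correction from a small network trained on similar steps at the potential's target DFT level. Numbers mean gas-phase electronic energy, measured from the partners' complex. The computation shows a barrier of 7.7 kcal/mol. The start is one located arrangement of the partners, in one conformer, which need not be the lowest.

B: The blind forecast of 9.0 kcal/mol for the barrier ended up 1.3 kcal/mol too high. And the energy of the step as a whole?

A: This step has an energy of reaction of 1.6 kcal/mol between the minima at either end. Not drawn is a hydrogen bond at all three points, from a hydroxyl hydrogen to S2. The saddle point lies below the separated partners.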